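`c1ccc([N-:9][N+:5]#[CH:3])cc1.CCO[C:2]#[CH:6]`

The ring in which the bonds change has five atoms at the saddle point, C3, N5, N9, C2 and C6, and they come from two molecules: `c1ccc([N-:9][N+:5]#[CH:3])cc1.CCO[C:2]#[CH:6]>>CCO[c:2]1[n:9](-c2ccccc2)[n:5][cH:3][cH:6]1`.

The step drawn here, read from left to right, is a 1,3-dipolar cycloaddition of a nitrile imine to an alkyne.

On the left, N9 carries the phenyl group and a formal negative charge, N5 carries a formal positive charge, and C3 bears a hydrogen. In the alkyne, C2 carries the ethoxy group and C6 a hydrogen. Two bonds form, C3-C6 and N9-C2. The product keeps the phenyl group on N9, and the ethoxy group stands on C2, right beside it.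

The saddle point and the minima on both sides were optimised at B3LYP-D3(BJ)/def2-SVP. How high is the barrier there, and how much does the number differ from level to level on those structures?

Here the level is B3LYP-D3(BJ)/def2-SVP in the gas phase, energies are told in electronic energy and a barrier is measured from the separated molecules, save where something else is named. The calculation gives a barrier of 4.4 kcal/mol at B3LYP-D3(BJ)/def2-SVP in the gas phase, in electronic energy, above the separated molecules. For the step as a whole it has a -114.6 kcal/mol reaction energy at B3LYP-D3(BJ)/def2-SVP in the gas phase, in electronic energy, between the separate, relaxed molecules of the two sides.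

What does the dispersion term contribute? Removing it leaves a barrier of 12.7 kcal/mol at B3LYP/def2-SVP//B3LYP-D3(BJ)/def2-SVP in the gas phase, in electronic energy, above the separated molecules. The step as a whole comes out with a -108.5 kcal/mol reaction energy at B3LYP/def2-SVP//B3LYP-D3(BJ)/def2-SVP in the gas phase, in electronic energy, between the separate, relaxed molecules of the two sides. At B3LYP-D3(BJ)/def2-SVP, in electronic energy, the D3(BJ) dispersion term lowers the barrier, counted from the separated molecules, by 8.3 kcal/mol.

Staying with that basis set, what does ωB97X-D/def2-SVP give? Its single point yields a barrier of 7.2 kcal/mol at ωB97X-D/def2-SVP//B3LYP-D3(BJ)/def2-SVP in the gas phase, in electronic energy, above the separated molecules. The two sides of the step stand apart by a -123.8 kcal/mol reaction energy at ωB97X-D/def2-SVP//B3LYP-D3(BJ)/def2-SVP in the gas phase, in electronic energy, between the separate, relaxed molecules of the two sides. With B3LYP-D3(BJ)/def2-SVP as the reference, ωB97X-D/def2-SVP//B3LYP-D3(BJ)/def2-SVP gives a barrier, counted from the separated molecules, that is 2.8 kcal/mol higher, in electronic energy in the gas phase.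

The next two levels share a basis set of their own. What does PBE0-D3(BJ)/def2-TZVP say? Here the saddle point comes with a barrier of 6.5 kcal/mol at PBE0-D3(BJ)/def2-TZVP//B3LYP-D3(BJ)/def2-SVP in the gas phase, in electronic energy, above the separated molecules. The whole step carries a -118.6 kcal/mol reaction energy at PBE0-D3(BJ)/def2-TZVP//B3LYP-D3(BJ)/def2-SVP in the gas phase, in electronic energy, between the separate, relaxed molecules of the two sides. With B3LYP-D3(BJ)/def2-SVP as the reference, PBE0-D3(BJ)/def2-TZVP//B3LYP-D3(BJ)/def2-SVP gives a barrier, counted from the separated molecules, that is 2.1 kcal/mol higher, in electronic energy in the gas phase.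

And ωB97M-V/def2-TZVP? Its single point on the same structures yields a barrier of 8.2 kcal/mol at ωB97M-V/def2-TZVP//B3LYP-D3(BJ)/def2-SVP in the gas phase, in electronic energy, above the separated molecules. For the whole step there is a -117.5 kcal/mol reaction energy at ωB97M-V/def2-TZVP//B3LYP-D3(BJ)/def2-SVP in the gas phase, in electronic energy, between the separate, relaxed molecules of the two sides. With B3LYP-D3(BJ)/def2-SVP as the reference, ωB97M-V/def2-TZVP//B3LYP-D3(BJ)/def2-SVP gives a barrier, counted from the separated molecules, that is 3.8 kcal/mol higher, in electronic energy in the gas phase.

One level remains, with a basis set of another family: what does M06-2X/6-311+G(d,p) give? The saddle point now comes with a barrier of 7.8 kcal/mol at M06-2X/6-311+G(d,p)//B3LYP-D3(BJ)/def2-SVP in the gas phase, in electronic energy, above the separated molecules. The whole step carries a -114.6 kcal/mol reaction energy at M06-2X/6-311+G(d,p)//B3LYP-D3(BJ)/def2-SVP in the gas phase, in electronic energy, between the separate, relaxed molecules of the two sides. With B3LYP-D3(BJ)/def2-SVP as the reference, M06-2X/6-311+G(d,p)//B3LYP-D3(BJ)/def2-SVP gives a barrier, counted from the separated molecules, that is 3.4 kcal/mol higher, in electronic energy in the gas phase.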